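The bonds that have to change in `C[C:4]1=[CH:5][C:9](=O)[C@@:3]1(C)c1cccnc1>>C/[C:4]([CH:5]=[C:9]=O)=[C:3](\C)c1cccnc1` are C9-C3, which has to break, and C9-C5, C4-C3 and C5-C4, which have to change their order. As drawn, from left to right, this step is an electrocyclic ring opening of a cyclobutenone to a vinylketene. The reactant has a four-membered ring made up of C3, C4, C5 and C9. C9 is the carbonyl carbon of this ring and is bonded to C3 and C5. C5 bears one hydrogen and is joined to C4 by the one carbon-carbon double bond of the ring. C4 carries a methyl group. C3 is the quaternary carbon of the ring: it carries a methyl group and a pyridine ring, attached through the pyridine carbon meta to the nitrogen, and it is the one stereocentre of the reactant. Of the bonds that change, one breaks, and no bond forms between atoms that were unbonded in the reactant. C9-C3 breaks and the four-membered ring opens. C9-C5 rises to a double bond. C5-C4 drops to a single bond. C4-C3 rises to a double bond. The product is therefore an open chain, with a ketene unit in which C9 bears the oxygen and is doubly bonded to C5, and C5 still bears its hydrogen. C3 has lost its stereocentre and now bears its methyl group and the pyridine ring at one end of the new double bond, and as drawn the two methyl groups on C3 and C4 stand cis across it.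
Gas phase, electronic energies, barriers from the minimum at the reactant end of the path; the geometries come from B3LYP-D3(BJ)/def2-SVP. 25.7 kcal/mol at B3LYP-D3(BJ)/def2-SVP, 30.0 kcal/mol at ωB97M-V/def2-TZVP: this step's barrier moves by +4.3 kcal/mol between the two. In its class, 95 steps computed alike, the same change comes to +4.1 kcal/mol in the median and to between +2.9 kcal/mol and +5.1 kcal/mol in eight of ten: this step lies inside that span. A next step of this class computed alike: its barrier at B3LYP-D3(BJ)/def2-SVP plus the class's median, give or take 1.2 kcal/mol, is what to expect at ωB97M-V/def2-TZVP: it held in eight of ten or more of these steps. For this step too the sum came within the allowance: 29.8 kcal/mol, 0.2 kcal/mol from its barrier at ωB97M-V/def2-TZVP; taken as it is, the barrier at B3LYP-D3(BJ)/def2-SVP misses that at ωB97M-V/def2-TZVP by 4.3 kcal/mol; this step is one of the 95 steps counted.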